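`[F:3][C:2][F:9].O=[N+]([O-])c1cccc([C:5]#[C:8]c2ccccc2)c1`

C2-C5 and C2-C8 are the two bonds to make in `[F:3][C:2][F:9].O=[N+]([O-])c1cccc([C:5]#[C:8]c2ccccc2)c1>>O=[N+]([O-])c1cccc([C:5]2=[C:8](c3ccccc3)[C@:2]2([F:3])[F:9])c1`.

The step drawn here, read from left to right, is an addition of a singlet carbene to an alkyne (a cyclopropene forms).

Left side first, two molecules. The carbene is difluorocarbene, `[F:3][C:2][F:9]`: C2 with F3 and F9 as its two neighbours and no other atom attached. The alkyne is `O=[N+]([O-])c1cccc([C:5]#[C:8]c2ccccc2)c1`, with C5 and C8 as its two alkyne carbons, joined by a triple bond. C5 carries a benzene ring with a nitro group meta to the point of attachment, and C8 carries a plain phenyl ring. The nitro nitrogen is drawn with a formal plus charge and one of its oxygens with a formal minus charge, so the molecule as a whole is neutral.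

Right side, one molecule: the cyclopropene `O=[N+]([O-])c1cccc([C:5]2=[C:8](c3ccccc3)[C:2]2([F:3])[F:9])c1`. Every atom of the two molecules on the left appears in it, and there is no second product. It holds a three-membered ring. The ring atoms are C2, C5 and C8, with C2-C5 and C2-C8 as the new bonds. No drawn bond breaks outright; what changes in the drawing beyond those two is C5-C8, triple on the left and double on the right.

Neighbour count at the reacting atoms, for later use. C2 has two neighbours on the left and four on the right: F3, F9, C5 and C8. C5 has two on the left, C8 and a ring carbon of its aryl group, and three on the right, with C2 as the third. C8 has the same count, with a phenyl carbon in place of the aryl carbon.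

One set of geometries, optimised at B3LYP-D3(BJ)/def2-SVP, serves both levels; reaction energies are differences between the separate, relaxed molecules of the two sides; all energies are electronic energies in the gas phase.

From B3LYP-D3(BJ)/def2-SVP to ωB97M-V/def2-TZVP this step's reaction energy goes from -57.5 kcal/mol to -51.7 kcal/mol: the reaction energy shifts by +5.8 kcal/mol.

For this class (239 counted steps), the median shift is +6.1 kcal/mol, with eight of ten between +5.0 kcal/mol and +7.3 kcal/mol; this step, one of those counted, lies inside that span.

With a further step of this class in hand, add 6.1 kcal/mol to the value at B3LYP-D3(BJ)/def2-SVP, and the result estimates its reaction energy at ωB97M-V/def2-TZVP; the margin is 1.2 kcal/mol (how far the span above reaches from its median); what the margin covers is the shift's spread among the counted steps, not the error of either level.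

For this step the rule yields -57.5 kcal/mol plus 6.1 kcal/mol, that is -51.4 kcal/mol; the calculation at ωB97M-V/def2-TZVP has -51.7 kcal/mol, a gap of 0.3 kcal/mol, inside the margin.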